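The bonds to be made and broken can be read off `c1c[cH:6][n:8][n:4][cH:3]1.C[C:1]#[C:9]Br>>C[c:1]1[cH:3]cc[cH:6][c:9]1Br.[N:4]#[N:8]`: C3-C1 and C6-C9 form, and C3-N4 and N8-C6 break.

As drawn, from left to right, this step is a Diels-Alder reaction of a triazine or pyridazine with an alkyne in which dinitrogen leaves in the same kinetic step. From the saddle point the path followed at this level leads down to the aromatic ring and dinitrogen and passes the bicyclic adduct's geometry without stopping at a minimum.

What are the two reactants? `c1c[cH:6][n:8][n:4][cH:3]1` is pyridazine, a six-membered ring in which N4 and N8 are neighbours. `C[C:1]#[C:9]Br` is an alkyne of three carbons, with C1-C9 as its triple bond.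

What sits at the reacting atoms? In the ring, C3 is bonded to N4 and C6 to N8, and each of these two carbons carries one hydrogen. Two further ring carbons, each with its hydrogen, link C3 to C6. In the alkyne, C1 carries a methyl group and C9 a bromine atom.

What is new in the products? The six-membered carbon ring of `C[c:1]1[cH:3]cc[cH:6][c:9]1Br` is new. The four carbons of the pyridazine make it up with C1 and C9, and C1-C9 is now a ring bond. C1 now bears the methyl group, C9 the bromine atom, and C3 and C6 a hydrogen each. N4 and N8 leave as `N#N`, joined by a triple bond.

On geometries from B3LYP-D3(BJ)/def2-SVP throughout: electronic energies in the gas phase, with barriers from the separated molecules. At B3LYP-D3(BJ)/def2-SVP this step's barrier is 27.2 kcal/mol, at B3LYP-D3(BJ)/def2-TZVP 29.5 kcal/mol: a move by +2.3 kcal/mol. Computed alike, 296 steps of its class show a median move of +3.5 kcal/mol; eight of ten moves range from +2.7 kcal/mol to +5.0 kcal/mol: this step lies under the lower end of that span. For a next step of this class computed alike, add the class's median to its barrier at B3LYP-D3(BJ)/def2-SVP and allow 1.5 kcal/mol either way for the barrier at B3LYP-D3(BJ)/def2-TZVP: in the class itself that held for eight of ten or more of the steps. If nothing is added, this step's barrier at B3LYP-D3(BJ)/def2-SVP is 2.3 kcal/mol off the one at B3LYP-D3(BJ)/def2-TZVP; the sum comes to 30.7 kcal/mol with the median, 1.2 kcal/mol away: within the allowance; that allowance is the span's longer side from the median: a step can lie beyond the end nearer the median and within the allowance. This step is itself among the 296 steps counted.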